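`CC(C)/[CH:3]=[S+:7]/[O-:9].C[C:5](c1ncco1)=[CH2:8]`

Bonds to sort out by label, C3-C5, O9-C8, C3-S7, C5-C8 and S7-O9, all in this step: `CC(C)/[CH:3]=[S+:7]/[O-:9].C[C:5](c1ncco1)=[CH2:8]>>CC(C)[C@H:3]1[S:7][O:9][CH2:8][C@:5]1(C)c1ncco1`. The step drawn here, read from left to right, is a 1,3-dipolar cycloaddition of a sulfine (a thiocarbonyl oxide) to an alkene.

C3-C5 and O9-C8 are the two new bonds. C3-S7 drops to a single bond, and C5-C8 drops to a single bond. S7-O9 is drawn single on both sides, so the drawing alone shows no change in it. Nothing in the drawing is cut outright: every atom keeps the neighbours it started with.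

Now who is who. In the sulfine `CC(C)/[CH:3]=[S+:7]/[O-:9]`, C3 carries one hydrogen and an isopropyl group and is double-bonded to S7. S7 carries the formal positive charge, and O9, single-bonded to it, carries the formal negative charge. The isopropyl group and O9 are drawn on opposite sides of the C3-S7 double bond.

The alkene `[CH2:8]=[C:5](C)c1ncco1` has a bare methylene end at C8, with two hydrogens. C5 carries a methyl group and an oxazole ring, attached through the ring carbon that lies between the ring nitrogen and the ring oxygen. The oxazole ring has no bond on the list of changes.

The pairing as drawn: C3 goes to the substituted alkene carbon C5, and O9 goes to the methylene end C8. At the transition state the reacting atoms form a ring of five atoms, and it is endo. Endo and exo go by the alkene's methyl group here, and not by its aryl group.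

New in the product `CC(C)[C@H:3]1[S:7][O:9][CH2:8][C@:5]1(C)c1ncco1` is a five-membered ring of C3, S7, O9, C8 and C5, with the formal charges gone. C5 now bears four carbons, and C3 and C5 are both drawn as stereocentres.

Geometries from B3LYP-D3(BJ)/def2-SVP; on them electronic energies in the gas phase, barriers from the separated molecules. +12.2 kcal/mol: by so much this step's barrier moves from B3LYP-D3(BJ)/def2-SVP, 7.4 kcal/mol, to ωB97M-V/def2-TZVP, 19.6 kcal/mol. Among the 423 steps of its class computed alike the median move is +11.7 kcal/mol; between +10.7 kcal/mol and +12.6 kcal/mol lie eight of ten: this step lies inside that span. For a next step of this class computed alike: add the class's median to the barrier at B3LYP-D3(BJ)/def2-SVP and allow for 1.0 kcal/mol: so near the sum came to the barrier at ωB97M-V/def2-TZVP in eight of ten or more of these steps. For this step too the sum came within the allowance: 19.1 kcal/mol, 0.5 kcal/mol from its barrier at ωB97M-V/def2-TZVP.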